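The bonds to make and break are read by their labels from this drawing: `O=[N+]([O-])c1ccc(-c2ccc[n:7][c:8]2[N:2]=[N+:6]=[N-:3])cc1>>O=[N+]([O-])c1ccc(-c2ccc[n:7]3[n:3][n:6][n:2][c:8]23)cc1`. The step drawn here, read from left to right, is an azide-tetrazole ring closure. One bond has to be made, N7-N3, and the drawing has no bond that breaks. The reactant is a pyridine ring with two neighbouring substituents. C8, the ring carbon bonded to the ring nitrogen N7, bears an azide group through N2. The azide is a chain of three nitrogens: N2 on the ring carbon, N6 in the middle with a formal plus charge, and N3 at the free end with a formal minus charge. N7 carries no hydrogen and no substituent. The ring carbon on the other side of C8 bears a phenyl ring, and that phenyl ring has a nitro group para to the link. The new bond joins the free end of the azide to the ring nitrogen, and this closes a new ring. The product has a five-membered ring of N7, N3, N6, N2 and C8, a tetrazole, which shares N7 and C8 with the six-membered ring. N7 is now bonded to three ring atoms. The formal charges on N6 and N3 are gone in the product. C8-N2, a single bond in the azide, gains double-bond character in the tetrazole. Every structure stays as optimised in the gas phase; a solvent model changes the energy alone; one level serves throughout, B3LYP-D3(BJ)/def2-SVP, and the energies are electronic; each barrier stands above the reactant at its lowest located minimum. The barrier of this step is 19.5 kcal/mol in the gas phase, 18.7 kcal/mol in a conductor-like polarizable continuum model of acetonitrile; the shift with the change of medium is -0.8 kcal/mol. Among the steps counted for the class, 414 in all, the median of the shifts is -1.2 kcal/mol, and -1.8 kcal/mol to -0.5 kcal/mol is the span of eight in ten; this step belongs to those counted and lies within that span. Should a further step of the class come up, take 1.2 kcal/mol off the value in the gas phase, and the result estimates that step's barrier in the conductor-like model of acetonitrile; the margin on that is 0.7 kcal/mol (so far does the span reach from its median); the margin is on the shift alone, not on how true the continuum model is; the margin of this class is larger than half of its median shift (0.7 kcal/mol against 1.2 kcal/mol): in eight of ten counted steps the barrier shifts the same way, by -1.8 kcal/mol at one end and -0.5 kcal/mol at the other. On the present step 19.5 kcal/mol less 1.2 kcal/mol comes out at 18.3 kcal/mol, while the conductor-like model of acetonitrile gives 18.7 kcal/mol, a distance of 0.4 kcal/mol, inside the margin; had nothing been taken off, 0.8 kcal/mol would lie between the two.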